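Good morning, everyone; put the trifluoromethyl member in front of you, `C[C@@H:9]1[CH:3]=[C:6](C(F)(F)F)[CH2:5][C:8](=O)[O:7]1`, and read it with me. C9 carries a methyl group and one hydrogen, and it is bonded to the ring oxygen O7. C8 is the carbonyl carbon of the ester group, joined to O7 and to the methylene carbon C5. C5 is bonded to C6, the alkene carbon that bears the varied group. C6 is double-bonded to C3, and C3 is bonded to C9. Count around and you have a ring of six atoms.

What happens to that ring? The step you are looking at is `C[C@@H:9]1[CH:3]=[C:6](C(F)(F)F)[CH2:5][C:8](=O)[O:7]1>>C/[CH:9]=[CH:3]/[C:6](C(F)(F)F)=[CH2:5].O=[C:8]=[O:7]`. Two bonds break, C5-C8 and C9-O7. C5-C6 rises to a double bond, C3-C9 rises to a double bond, and C6-C3 drops to a single bond. O7-C8 rises to a double bond. One of the two fragments is carbon dioxide, `O=C=O`. The other is the diene `[CH2:5]=[C:6](/[CH:3]=[CH:9]/C)C(F)(F)F`, and the methyl group stays on C9. So one ring becomes two molecules, and all five members share this same set of bond changes.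

What differs from member to member? The group on C6, and nothing else in the reacting ring. Where does that group stand relative to the action? C6 is itself a ring atom, bonded to both C5 and C3. C5, at one end of a breaking bond, is the neighbour of C6. C9, at one end of the other breaking bond, is two bonds away from C6.

You can sort the five by the atom that C6 holds. In the chloro member, `C[C@@H:9]1[CH:3]=[C:6](Cl)[CH2:5][C:8](=O)[O:7]1`, and the bromo member, `C[C@@H:9]1[CH:3]=[C:6](Br)[CH2:5][C:8](=O)[O:7]1`, a halogen atom is bonded straight to C6. In the 4-chlorophenyl member, `C[C@H:9]1[CH:3]=[C:6](c2ccc(Cl)cc2)[CH2:5][C:8](=O)[O:7]1`, and the 4-(trifluoromethyl)phenyl member, `C[C@H:9]1[CH:3]=[C:6](c2ccc(C(F)(F)F)cc2)[CH2:5][C:8](=O)[O:7]1`, C6 carries a benzene ring, with a chlorine atom or a trifluoromethyl group at the para position. In the trifluoromethyl member, C6 carries a carbon that holds three fluorine atoms. So three members put a carbon on C6, and two put a halogen there.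

That leaves you with open questions. How high is the barrier in each member? Does anything else change along with it? What does the saddle point look like in each case?

Keep one convention in mind for every energy from now on: the level is ωB97M-V/def2-TZVP//B3LYP-D3(BJ)/def2-SVP in the gas phase and the energies are given in electronic energy, unless something else is named; a barrier is counted from the reactant at its lowest located minimum.

How high, then, is the climb? In rising order of the barrier in electronic energy above the reactant at its lowest located minimum at ωB97M-V/def2-TZVP//B3LYP-D3(BJ)/def2-SVP in the gas phase: the 4-chlorophenyl member, 37.7 kcal/mol, and the 4-(trifluoromethyl)phenyl member, 38.3 kcal/mol, about the same; the chloro member, 40.4 kcal/mol, and the bromo member, 41.0 kcal/mol, about the same; the trifluoromethyl member, 45.0 kcal/mol. Across the five you are looking at a range of 7.3 kcal/mol between the lowest and the highest value of the barrier in electronic energy above the reactant at its lowest located minimum at ωB97M-V/def2-TZVP//B3LYP-D3(BJ)/def2-SVP in the gas phase in the series.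

Take the energy of the whole step next, from the ring to the diene and carbon dioxide. In rising order of the reaction energy in electronic energy between the separate, relaxed molecules of the two sides at ωB97M-V/def2-TZVP//B3LYP-D3(BJ)/def2-SVP in the gas phase: the chloro member, 2.0 kcal/mol, and the bromo member, 2.1 kcal/mol, about the same; the 4-(trifluoromethyl)phenyl member, 3.3 kcal/mol, and the trifluoromethyl member, 3.4 kcal/mol, and the 4-chlorophenyl member, 3.6 kcal/mol, about the same.

Does the reaction energy go along with the barrier here?

Among the five members, in four of the six pairs that differ in both, the lower barrier in electronic energy above the reactant at its lowest located minimum at ωB97M-V/def2-TZVP//B3LYP-D3(BJ)/def2-SVP in the gas phase goes with the higher reaction energy between the separate, relaxed molecules of the two sides, in the other two with the lower: the two do not go one way together; in two further pairs the barrier differs though the reaction energy does not.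

Now we turn to the saddle point itself. You need one more convention for that: bond orders are Wiberg bond orders in the IAO basis, at B3LYP-D3(BJ)/def2-SVP.

Where on the path does the saddle point stand? The transition state is central in all five members.

How far have the two breaking bonds come between them? On average the two breaking bonds stand at 55% of their change in bond order at the transition state of the trifluoromethyl member, and on average the two breaking bonds stand at 50% of their change in bond order at the transition state of the 4-chlorophenyl member. On average the two breaking bonds stand at 52% of their change in bond order at the transition state of the chloro member, on average the two breaking bonds stand at 53% of their change in bond order at the transition state of the bromo member, and on average the two breaking bonds stand at 51% of their change in bond order at the transition state of the 4-(trifluoromethyl)phenyl member.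

Which of the two breaking bonds has come further? Take one member of each kind from your sorting of the drawings. C9-O7 is further along than C5-C8 at the transition state of the trifluoromethyl member, C9-O7 is further along than C5-C8 at the transition state of the 4-chlorophenyl member, and at the transition state of the chloro member, C9-O7 is further along than C5-C8.

How evenly do the bonds change at that point? The calculation finds a synchronicity of 0.68 at the transition state of the trifluoromethyl member, a synchronicity of 0.54 at the transition state of the 4-chlorophenyl member and a synchronicity of 0.61 at the transition state of the chloro member. Beside those stand a synchronicity of 0.62 at the transition state of the bromo member and a synchronicity of 0.56 at the transition state of the 4-(trifluoromethyl)phenyl member.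

Last, measure the two breaking bonds with a ruler. Remember where they sit: C5 is bonded to C6, and C9 bears the methyl group. The optimised structures show lengths of 1.77 Å for C5-C8 and 2.21 Å for C9-O7 at the transition state of the trifluoromethyl member and lengths of 1.69 Å for C5-C8 and 2.25 Å for C9-O7 at the transition state of the 4-chlorophenyl member. Next come lengths of 1.74 Å for C5-C8 and 2.22 Å for C9-O7 at the transition state of the chloro member and lengths of 1.74 Å for C5-C8 and 2.22 Å for C9-O7 at the transition state of the bromo member. The remaining structure has lengths of 1.70 Å for C5-C8 and 2.25 Å for C9-O7 at the transition state of the 4-(trifluoromethyl)phenyl member.

Does the C5-C8 distance at the transition state go along with the barrier?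

Among the five members, in every pair that differs in both, the lower barrier in electronic energy above the reactant at its lowest located minimum at ωB97M-V/def2-TZVP//B3LYP-D3(BJ)/def2-SVP in the gas phase goes with the shorter C5-C8 distance at the transition state; in two further pairs the barrier differs though that distance does not.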